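A methyl group on sulfur, a methylene group on oxygen and an aryl ring on the alkyne: these are what sit at or beside the reacting atoms in `C[S:4][O:6][CH2:9][C:5]#[C:1]c1ccc(C(F)(F)F)cc1>>C[S@@:4](=[O:6])[C:1](c1ccc(C(F)(F)F)cc1)=[C:5]=[CH2:9]`. The step drawn here, read from left to right, is a [2,3]-sigmatropic rearrangement of a propargylic sulfenate to an allenyl sulfoxide.

On the left, sulfur S4 has two neighbours, its methyl group and O6. O6 is tied to the methylene carbon C9, and C9 is joined by a single bond to C5. C5 and C1 are the two carbons of the triple bond. C5 carries no substituent beyond C9, whereas C1 carries the aryl ring, a benzene ring with a trifluoromethyl group para to the point of attachment. Neither the methyl group nor the aryl ring has a bond on the list of those that change. Reactant and product are isomers, so nothing enters and nothing leaves.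

The chain S4, O6, C9, C5, C1 has S4 at one end and C1 at the other, and these two atoms become bonded: C1-S4 forms. The carbon-oxygen bond C9-O6 breaks. Three further bonds change as drawn: O6-S4 rises to a double bond, C5-C9 rises to a double bond, and C1-C5 drops to a double bond. At the saddle point the reacting atoms form a ring of five atoms.

New in the product is the sulfoxide at S4, drawn with a defined configuration, which bears the methyl group, the double bond to O6 and the bond to C1. Beside it stands an allene whose end C9 is a methylene group free of oxygen.

Counted from the reactant at its lowest located minimum: electronic energies, gas phase, geometries from B3LYP-D3(BJ)/def2-SVP throughout. At M06-2X/def2-TZVP this step's barrier is 24.0 kcal/mol, at ωB97M-V/def2-TZVP 21.7 kcal/mol: a move by -2.3 kcal/mol. Eight of ten of the 42 steps of its class computed alike show a move between -2.4 kcal/mol and -1.3 kcal/mol, with a median of -1.7 kcal/mol: this step lies inside that span. For a next step of this class computed alike: add the class's median to the barrier at M06-2X/def2-TZVP and allow for 0.7 kcal/mol: in eight of ten or more of these steps the sum lay that near the barrier at ωB97M-V/def2-TZVP. On this step itself 24.0 kcal/mol with the median added gives 22.3 kcal/mol, 0.6 kcal/mol from the 21.7 kcal/mol at ωB97M-V/def2-TZVP: within that allowance; taken as it is, the barrier at M06-2X/def2-TZVP misses that at ωB97M-V/def2-TZVP by 2.3 kcal/mol; this step is itself among the 42 steps counted.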